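The five-membered ring of `N#C[c:7]1[cH:2][cH:9]o[cH:3]1` holds one oxygen and four carbons. C9 and C3 are the two carbons bonded to that oxygen. C7, next to C3, bears the cyano group, whereas C2, next to C9, bears only hydrogen. The partner `N/C(=[O+]\[B-](Cl)(Cl)Cl)[CH:8]=[CH2:6]` has a terminal methylene carbon, C6, doubly bonded to C8. C8 carries the amide carbon, whose oxygen is bonded to a boron with three chlorines; as drawn, this oxygen has a formal positive charge and the boron a formal negative one.

The product `N#C[C:7]1=[CH:2][C@@H:9]2O[C@H:3]1[C@H:8](/C(N)=[O+]/[B-](Cl)(Cl)Cl)[CH2:6]2` shows what must happen. C9-C6 forms and C3-C8 forms, so the two molecules become one bicyclic skeleton in which the oxygen bridges C9 and C3. C2-C7 rises to a double bond. C9-C2 drops to a single bond, C7-C3 drops to a single bond, and C6-C8 drops to a single bond. At the transition state the reacting atoms form a ring of six atoms, in the endo arrangement, with the s-cis form of the boron-bound partner and the boron anti.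

The two ends of each partner differ. C3 has the cyano-bearing carbon as its neighbour, C9 does not; C8 bears the complexed amide group, C6 only hydrogens. Three questions are open. How high is the barrier? Where on the path does the transition state lie? Do the two new bonds change together or one after the other?

Two conventions come ahead of the numbers: what follows is electronic energy at B3LYP-D3(BJ)/def2-SVP in the gas phase wherever nothing else is named, with each barrier counted from the complex of the two partners; the charges are IAO charges and the bond orders are of Wiberg's kind, in the IAO basis.

The place to start is the reactant end of the path, with the separations of C9 from C6 and of C3 from C8 as the quantities to inspect. In the calculation, 3% into the stretch of the path in which the bonds change, the electronic energy at B3LYP-D3(BJ)/def2-SVP in the gas phase stands at 9.0 kcal/mol above the complex of the two partners; C9-C6 is 2.58 Å long (bond order 0.07), C3-C8 is 2.94 Å long (0.03).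

The top of the profile is next. The computed path has a barrier in electronic energy above the complex of the two partners at B3LYP-D3(BJ)/def2-SVP in the gas phase that comes to 23.1 kcal/mol. A single-point treatment on the same geometries yields a barrier in electronic energy above the complex of the two partners at ωB97M-V/def2-TZVP//B3LYP-D3(BJ)/def2-SVP in the gas phase that comes to 26.6 kcal/mol. As for its location, the transition state lies at 49% of the stretch of the path in which the bonds change.

What remains to inspect is the product end, again through the same two carbon-carbon contacts. There, 98% into the stretch of the path in which the bonds change, the electronic energy at B3LYP-D3(BJ)/def2-SVP in the gas phase stands at 10.0 kcal/mol above the complex of the two partners; C9-C6 is 1.57 Å long (bond order 0.94), C3-C8 is 1.79 Å long (0.80).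

The last question concerns the sequence of the two new bonds, and the computed bond orders settle it: along the path C9-C6 changes before C3-C8.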